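Bonds to track, with the labels as drawn: `c1cc(C2CC2)cc([C:7]2=[CH:3][C:5](=[O:10])[C:2](=[O:4])[O:8]2)c1>>c1cc(C2CC2)cc([C:7]([CH:3]=[C:5]=[O:10])=[O:8])c1.[C-:2]#[O+:4]`. As drawn, from left to right, this step is a loss of carbon monoxide from a furan-2,3-dione to an alpha-oxoketene. Two bonds break here, O8-C2 and C2-C5. No bond forms between atoms that start unconnected, and the rest of the bookkeeping is changes of order along atoms that stay connected.

Start with the reactant, `[O:10]=[C:5]1[CH:3]=[C:7](c2cccc(C3CC3)c2)[O:8][C:2]1=[O:4]`. It holds a five-membered ring made of O8, C7, C3, C5 and C2. Walking round it: O8 is bonded to C7, C7 has a double bond to C3, C3 is bonded to C5, C5 to C2, and C2 closes back onto O8. C5 has a double bond to O10 and C2 has a double bond to O4, so the ring holds two neighbouring carbonyl groups, joined by C2-C5. The neighbours of C2 are O8, C5 and O4, all of them reacting atoms, and C2 carries no substituent of its own. C3 bears one hydrogen. The one substituent on the ring stands on C7: a phenyl ring, which in turn carries a cyclopropyl group meta to the point where C7 is attached. So the aryl group sits next to O8, an end of O8-C2, and the hydrogen on C3 sits next to C5, an end of C2-C5.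

Now the products. C2 and O4 leave as carbon monoxide, `[C-:2]#[O+:4]`, and C2-O4, drawn double in the ring, rises to the triple bond of that molecule. The remainder opens up into the chain `[O:10]=[C:5]=[CH:3][C:7](=[O:8])c1cccc(C2CC2)c1`. O8 keeps C7 as its one partner, and O8-C7 rises to a double bond, which makes C7 a carbonyl carbon carrying the aryl group. C3-C7 drops to a single bond. C5-C3 rises to a double bond. C5 now has C3 and O10 as its two neighbours, with O10 drawn doubly bonded to C5 on both sides, and that is the ketene end of the chain. The aryl group stays on C7 and C3 keeps its hydrogen. The phenyl and cyclopropyl rings are drawn the same on both sides.

A bond's progress is the share made of its change in Wiberg bond order from end to end of the path; the energies, electronic, in the gas phase, at B3LYP-D3(BJ)/def2-SVP, count from the minimum at the reactant end of the path. This step's barrier is 28.6 kcal/mol and its reaction energy +19.4 kcal/mol. At the saddle point O8-C2 measures 2.07 Å (bond order 0.25) and C2-C5 measures 2.09 Å (bond order 0.35). At the saddle point the two breaking bonds have come 68% of their way on the mean; its class, 158 steps computed alike, has a median of 69%, with eight of ten from 65% to 74%: this step lies inside that span. Up to a reaction energy of +18.8 kcal/mol, their median, these steps make up the less uphill half, with saddle points at a median of 67%; the other half at 72%: in this class the bonds have come less far at the saddle points of the less uphill steps; this step is of the more uphill half. Its class beside two others computed alike, in the order of their median reaction energies; each gives that median and the median of how far the bonds have come at the saddle points: a 1,3-dipolar cycloaddition of an azomethine ylide to an alkyne, 123 steps: -67.2 kcal/mol, 21%; a propargyl Claisen-type [3,3]-sigmatropic rearrangement to an allene, 120 steps: -24.9 kcal/mol, 38%; this step's class, 158 steps: +18.8 kcal/mol, 69%. Of every 100 steps of this step's class 78 have the bond in O8-C2's place further along at the saddle point, 0 the one in C2-C5's place, and in 22 the two are level or no call can be made; in this step O8-C2 is the further along. A next step of this step's class has 5 points to allow for around the class's median: eight of ten or more of its steps keep within that; less far the less uphill that next step is.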